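I start with what is drawn. The dipole is `N#C[C:4]#[N+:8][O-:2]`: C4 carries a cyano group, then come N8 and O2, with the formal charges on N8 and O2. The partner is `O=C1[CH:5]=[CH:1]C(=O)C(F)=C1`, a six-membered ring with two carbonyl groups. C1 and C5 are joined by a double bond, each bears one hydrogen, and each sits next to a carbonyl carbon. The fluorine sits on the other double bond of that ring, away from the reacting atoms.

Now the bonds. C4-C5 forms. O2-C1 forms. C5-C1 drops to a single bond, and C4-N8 drops from a triple to a double bond. The reacting atoms C4, N8, O2, C1 and C5 make a ring of five atoms at the transition state. The product is `N#C[C:4]1=[N:8][O:2][C@@H:1]2C(=O)C(F)=CC(=O)[C@H:5]12`, in which the new ring shares C1 and C5 with the ring of the partner.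

How high is the climb? The forecaster reasoned that the cyano group makes the dipole very reactive. It reasoned that the two carbonyl groups and the fluorine make the alkene an excellent partner. The barrier should then be below that of a plain alkene. For the reaction energy, the forecaster argued that two strong single bonds replace two pi components. It expected a strongly negative value, and it thought that the lost conjugation in the six-membered ring would temper it.

I need a convention before any number: energies are given in electronic energy at ωB97M-V/def2-TZVP//B3LYP-D3(BJ)/def2-SVP in the gas phase, unless something else is named, and a barrier is counted from the separated molecules. The saddle point comes out with a 12.8 kcal/mol barrier in electronic energy above the separated molecules at ωB97M-V/def2-TZVP//B3LYP-D3(BJ)/def2-SVP in the gas phase. On the climb, the blind forecast of 12.0 kcal/mol for the barrier in electronic energy above the separated molecules at ωB97M-V/def2-TZVP//B3LYP-D3(BJ)/def2-SVP in the gas phase was 0.8 kcal/mol too low, which counts as a hit. The far side of the step lies at a -40.9 kcal/mol reaction energy in electronic energy between the separate, relaxed molecules of the two sides at ωB97M-V/def2-TZVP//B3LYP-D3(BJ)/def2-SVP in the gas phase. The blind forecast of -42.0 kcal/mol for the reaction energy in electronic energy between the separate, relaxed molecules of the two sides at ωB97M-V/def2-TZVP//B3LYP-D3(BJ)/def2-SVP in the gas phase was 1.1 kcal/mol too low, which counts as a hit.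

That was one kind of energy. I go on through the others. Zero-point energy is the vibrational energy that a molecule keeps even in its lowest vibrational state. For this step, going from electronic energy to electronic energy with zero-point energy at B3LYP-D3(BJ)/def2-SVP in the gas phase moves the barrier, counted from the separated molecules, by 0.0 kcal/mol, which counts as about the same. Next the thermal step: going from electronic energy to enthalpy at B3LYP-D3(BJ)/def2-SVP in the gas phase moves the barrier, counted from the separated molecules, by 0.4 kcal/mol, which counts as about the same. Then free energy, where going from electronic energy to free energy (harmonic, 1 atm) at B3LYP-D3(BJ)/def2-SVP in the gas phase raises the barrier, counted from the separated molecules, by 11.1 kcal/mol. The same saddle point now stands as a 23.9 kcal/mol barrier in free energy (harmonic, 1 atm) above the separated molecules at ωB97M-V/def2-TZVP//B3LYP-D3(BJ)/def2-SVP in the gas phase. I change the treatment of the low modes and get a 24.7 kcal/mol barrier in free energy (low modes after Grimme, 1 atm) above the separated molecules at ωB97M-V/def2-TZVP//B3LYP-D3(BJ)/def2-SVP in the gas phase. I change the standard state as well and arrive at a 22.8 kcal/mol barrier in free energy (low modes after Grimme, 1 M) above the separated molecules at ωB97M-V/def2-TZVP//B3LYP-D3(BJ)/def2-SVP in the gas phase.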